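Let us put on the board what the forecaster could see, and what not. It had the two drawn structures, the list of bonds that change, the method and the medium. It had no length, no energy and no frequency from the calculation.

The reactant is `C=[C-:9][N@H+:6](N)[CH:2]=C`. N6 carries a formal positive charge, one hydrogen, an amino group and two vinyl-type carbons. One of these is C9, which is drawn as a carbanion and is the inner carbon of its own double bond. The other is C2, the inner carbon of an ordinary vinyl group. The product is `C=[C:9]([CH:2]=C)[NH:6]N`, where no formal charges are left. Reading one drawing against the other, C9-C2 forms and N6-C2 breaks. The vinyl group moves from nitrogen to the neighbouring carbon, and the three reacting atoms C9, N6 and C2 make a ring of three at the saddle point.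

Now the reasoning from the structures alone. The forecaster reasoned that the reactant, with its separated charges, should be high in energy. It reasoned that the neutral conjugated product should give the step a large driving force. From that driving force one would expect a transition state pulled toward the reactant side. The forecaster argued that the migrating carbon, being part of a double bond, could interact with both ends while it bridges. On that ground it expected the barrier of a one-step shift to stay below what a saturated migrating group would demand. For the geometry the forecaster expected N6-C2 to be stretched only somewhat beyond a normal single bond. The forming contact C9-C2, it thought, should still be long compared with a normal carbon-carbon single bond.

We turn to the calculation, geometry before energy. As a reference, the calculation gives N6-C2 measuring 1.46 Å at the reactant end of the path and C9-C2 measuring 1.48 Å at the product end of the path. At the saddle point it gives lengths of 1.77 Å for C9-C2 and 1.52 Å for N6-C2 at the transition state. The stationary point has a single imaginary frequency of 472i cm-1, and of the stretching of the two forming and breaking bonds in the imaginary mode, C9-C2 makes up 92%.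

How far has each bond come? A word on terms: by bond order is meant the Wiberg bond order in the IAO basis, by charge the IAO charge, at B3LYP-D3(BJ)/def2-SVP. In the calculation, C9-C2 has covered 51% of the way to its product bond order at the transition state, while N6-C2 has covered 19% of the way to its product bond order. On the pair as a whole, the two forming and breaking bonds have made 35% of their change in bond order on average. As for the sequence, along the path N6-C2 lags behind C9-C2, and the path has a single stage. The carbanion carbon is worth a look as well: the calculation gives a charge of -0.34 e on C9 at the reactant end of the path and a charge of -0.15 e on C9 at the transition state.

Now we need the energies, and a convention for them: barriers are counted from the minimum at the reactant end of the path; unless something else is named they are given in electronic energy, in the gas phase, at ωB97M-V/def2-TZVP//B3LYP-D3(BJ)/def2-SVP. For the shift the calculation gives a barrier of 19.2 kcal/mol in electronic energy above the minimum at the reactant end of the path at ωB97M-V/def2-TZVP//B3LYP-D3(BJ)/def2-SVP in the gas phase. For the whole step it gives a reaction energy of -70.0 kcal/mol in electronic energy between the minima at the two ends of the path at ωB97M-V/def2-TZVP//B3LYP-D3(BJ)/def2-SVP in the gas phase.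

That leaves the items on which the forecaster committed itself, and we go through them one by one. On the place of the saddle point along the path: the blind forecast that the transition state would be early holds: the saddle point is early. On the height of the climb: the blind forecast of 17.0 kcal/mol for the barrier in electronic energy above the minimum at the reactant end of the path at ωB97M-V/def2-TZVP//B3LYP-D3(BJ)/def2-SVP in the gas phase came out 2.2 kcal/mol too low. On the new carbon-carbon contact: the blind forecast of 2.05 Å for C9-C2 at the transition state came out 0.28 Å too long. On the bond from nitrogen to the migrating carbon: the forecast of 1.72 Å for N6-C2 came out 0.20 Å too long.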